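`C1N[C@H]1[C:4]#[C:7][CH2:2][OH:9]`

A: Begin with the ring in which the bonds change. The reacting atoms O9, C2, C7 and C4 form a ring of four atoms at the transition state. O9-C2 breaks, O9-C4 forms. For one member the whole change is `C1N[C@H]1[C:4]#[C:7][CH2:2][OH:9]>>C1N[C@H]1[C:4](=[C:7]=[CH2:2])[OH:9]`.

B: And the carbon chain between them?

A: As drawn, C7-C4 drops to a double bond from a triple one, and C2-C7 rises to a double bond. The hydroxyl group ends up on C4 of an allene.

B: What varies from member to member?

A: Only the group on C4, the atom that takes up O9. The reactants are `OCC#C[C@H]1CN1`, `O=CCC#CCO`, `N#CC#CCO`, `OCC#CCO` and `O=CC#CCO`.

B: Group them by what is drawn.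

A: In the aziridin-2-yl, 2-oxoethyl and hydroxymethyl members a saturated carbon is bonded to C4. In the cyano and formyl members the carbon bonded to C4 carries a multiple bond to a heteroatom, which stands next to the alkyne.

B: How high is the climb through such a ring? Name the convention before any energy.

A: Gladly: what follows is electronic energy at ωB97M-V/def2-TZVP on geometries from B3LYP-D3(BJ)/def2-SVP in the gas phase wherever nothing else is named, with each barrier counted from the minimum at the reactant end of the path. For the two saturated neighbours, the barrier in electronic energy above the minimum at the reactant end of the path at ωB97M-V/def2-TZVP//B3LYP-D3(BJ)/def2-SVP in the gas phase for the aziridin-2-yl member, 66.7 kcal/mol, and that for the 2-oxoethyl member, 66.5 kcal/mol, are about the same.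

B: And on going to the cyano group?

A: There the barrier in electronic energy above the minimum at the reactant end of the path at ωB97M-V/def2-TZVP//B3LYP-D3(BJ)/def2-SVP in the gas phase for the 2-oxoethyl member, 66.5 kcal/mol, is lower than that for the cyano member, 68.4 kcal/mol.

B: Then the hydroxymethyl member against it?

A: In the calculation the barrier in electronic energy above the minimum at the reactant end of the path at ωB97M-V/def2-TZVP//B3LYP-D3(BJ)/def2-SVP in the gas phase for the cyano member, 68.4 kcal/mol, is higher than that for the hydroxymethyl member, 65.8 kcal/mol.

B: That leaves the formyl member.

A: Set beside its neighbour, the barrier in electronic energy above the minimum at the reactant end of the path at ωB97M-V/def2-TZVP//B3LYP-D3(BJ)/def2-SVP in the gas phase for the hydroxymethyl member, 65.8 kcal/mol, and that for the formyl member, 65.2 kcal/mol, are about the same.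

B: How wide is the spread over the five?

A: The computed barriers span a range of 3.2 kcal/mol between the lowest and the highest value of the barrier in electronic energy above the minimum at the reactant end of the path at ωB97M-V/def2-TZVP//B3LYP-D3(BJ)/def2-SVP in the gas phase in the series.

B: Where on the path does the saddle point lie? Say what a bond order means here.

A: As to that, bond orders are Wiberg bond orders in the IAO basis, at B3LYP-D3(BJ)/def2-SVP. By that measure the transition state is central in all five members.

B: What are the two distances to O9 there, say with the cyano group?

A: In the optimised structure O9-C2 at the transition state of the cyano member, 1.72 Å, is longer than O9-C4, 1.67 Å.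

B: And with the hydroxymethyl group?

A: There O9-C4 at the transition state of the hydroxymethyl member, 1.67 Å, is shorter than O9-C2, 1.76 Å.

B: Now the energies of the two ends of the path. How do the five line up?

A: Listed for all members, in rising order of the reaction energy in electronic energy between the minima at the two ends of the path at ωB97M-V/def2-TZVP//B3LYP-D3(BJ)/def2-SVP in the gas phase: the hydroxymethyl member, -6.3 kcal/mol; the 2-oxoethyl member, -5.2 kcal/mol, and the formyl member, -4.3 kcal/mol, about the same; the aziridin-2-yl member, -2.7 kcal/mol; the cyano member, -1.5 kcal/mol.

B: Does the reaction energy go along with the barrier here?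

A: Among the five members, in every pair that differs in both, the lower barrier in electronic energy above the minimum at the reactant end of the path at ωB97M-V/def2-TZVP//B3LYP-D3(BJ)/def2-SVP in the gas phase goes with the lower reaction energy between the minima at the two ends of the path; in one further pair the barrier differs though the reaction energy does not.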